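Let us start with what sits on the reacting atoms. The diene `[CH2:4]=[CH:3][C:6](=[CH2:5])Br` carries a bromine on C6, an inner carbon, and its two ends C4 and C5 are plain methylene groups. The other partner `CC(=O)/[CH:8]=[CH:2]/Cl` has an acetyl group on C8 and a chlorine on C2. Two bonds form, C4-C8 and C5-C2, and the reacting atoms make a ring of six at the transition state, which is exo, with the acetyl carbonyl group s-cis to the C2-C8 double bond. In the product `CC(=O)[C@H:8]1[CH2:4][CH:3]=[C:6](Br)[CH2:5][C@@H:2]1Cl` the C3-C6 bond rises to a double bond, the C3-C4, C5-C6 and C2-C8 bonds drop to single bonds, and the acetyl group and the bromine stand across the ring from each other.

What would we say before any number? The forecaster reasoned that the acetyl group pulls electron density out of the alkene. It thought that the bromine helps the diene somewhat. It expected this approach to cost somewhat more than the best one, and it expected the chlorine on C2 to add some cost as that carbon bends toward C5. For the reaction energy the forecaster argued that two new single bonds bought with two pi bonds should release much energy, and that the lost conjugation of the carbonyl group should trim the gain.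

Now we need a convention: energies are given in electronic energy at ωB97M-V/def2-TZVP//B3LYP-D3(BJ)/def2-SVP in the gas phase, unless something else is named, and a barrier is counted from the separated molecules. For the bare climb the calculation gives a 17.7 kcal/mol barrier in electronic energy above the separated molecules at ωB97M-V/def2-TZVP//B3LYP-D3(BJ)/def2-SVP in the gas phase. On that height, the blind forecast of 19.0 kcal/mol for the barrier in electronic energy above the separated molecules at ωB97M-V/def2-TZVP//B3LYP-D3(BJ)/def2-SVP in the gas phase lies 1.3 kcal/mol over the calculated value and counts as a hit. The blind forecast of -37.0 kcal/mol for the reaction energy in electronic energy between the separate, relaxed molecules of the two sides at ωB97M-V/def2-TZVP//B3LYP-D3(BJ)/def2-SVP in the gas phase lies 12.2 kcal/mol over the calculated value.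

Next we walk through the kinds of energy. With the vibrations at rest included, going from electronic energy to electronic energy with zero-point energy at B3LYP-D3(BJ)/def2-SVP in the gas phase raises the barrier, counted from the separated molecules, by 1.5 kcal/mol. The enthalpy of activation is the difference in heat content between the saddle point and the starting point, thermal energy included. Here going from electronic energy to enthalpy at B3LYP-D3(BJ)/def2-SVP in the gas phase moves the barrier, counted from the separated molecules, by 0.9 kcal/mol, which counts as about the same. The step that matters for a pair of molecules comes now: going from electronic energy to free energy (harmonic, 1 atm) at B3LYP-D3(BJ)/def2-SVP in the gas phase raises the barrier, counted from the separated molecules, by 14.9 kcal/mol. Changing the standard state, we arrive at a 30.8 kcal/mol barrier in free energy (harmonic, 1 M) above the separated molecules at ωB97M-V/def2-TZVP//B3LYP-D3(BJ)/def2-SVP in the gas phase. With the low modes treated after Grimme we find a 31.6 kcal/mol barrier in free energy (low modes after Grimme, 1 M) above the separated molecules at ωB97M-V/def2-TZVP//B3LYP-D3(BJ)/def2-SVP in the gas phase.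

Last, from where do we count? The two partners can first form a complex, and from there the same saddle point shows a 20.5 kcal/mol barrier in electronic energy above the complex of the two partners at ωB97M-V/def2-TZVP//B3LYP-D3(BJ)/def2-SVP in the gas phase. At the level of the geometry, counted from the complex of the two partners the barrier in electronic energy at B3LYP-D3(BJ)/def2-SVP in the gas phase is 4.4 kcal/mol higher than counted from the separated molecules. Keep basis-set superposition in mind: with a double-zeta basis, partners that sit close use each other's basis functions, so the complex and the saddle point both come out a few kcal/mol too low relative to the separated molecules.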